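`C[C:9]#[N+:3][C-:6](c1ccco1)[CH:5]=[CH2:2]`

Which bonds have to be made and broken between C9, N3, C6, C5 and C2? Read them off the reaction as drawn: `C[C:9]#[N+:3][C-:6](c1ccco1)[CH:5]=[CH2:2]>>C[C:9]1=[N:3][C:6](c2ccco2)=[CH:5][CH2:2]1`. As drawn, from left to right, this step is a 1,5-electrocyclisation of a C-vinyl nitrile ylide.

Now go through it with me, atom by atom. What does the chain of reacting atoms look like on the left side? C9 is triply bonded to N3, N3 is singly bonded to C6, C6 is singly bonded to C5, and C5 is doubly bonded to C2. That is a chain of five atoms, open at both ends. N3 carries a formal positive charge and C6 a formal negative charge; the product, as drawn, carries neither.

What gets made? One new bond: C9-C2 forms and joins the two ends of the chain, so a ring closes. What gets broken? No bond between labelled atoms is lost outright, and no atom leaves. The rest of the change lies in bond orders. C5-C2 drops to a single bond. C6-C5 rises to a double bond. C9-N3 goes from the triple bond on the left to the double bond on the right. And C6-N3? It is drawn single on both sides of the arrow.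

So what do you have on the right? A neutral five-membered ring that holds one nitrogen. In that ring, N3 stands between the two double bonds, C9-N3 and C6-C5, and C2 is the one ring carbon with only single bonds.

What sits on the reacting atoms? C9 bears a methyl group, and it keeps that group on both sides. C6 bears a furyl group, attached through the furan carbon next to the ring oxygen. C5 bears one hydrogen. C2 is a methylene end, with two hydrogens on both sides of the arrow. N3 bears nothing beyond its bonds to C9 and C6. And the furan ring itself? None of its bonds stands among those that change.

Energies are electronic, at B3LYP-D3(BJ)/def2-SVP in the gas phase, counted from the minimum at the reactant end of the path; how far a bond has come means the share made of its change in Wiberg bond order between the path's two ends. 11.6 kcal/mol is the barrier, -43.3 kcal/mol the reaction energy. The saddle point has C9-C2 at 2.44 Å (bond order 0.31). 25%: so far the forming bond has come at the saddle point; over 66 steps of the class, computed alike, the median is 25%, and the middle eight tenths run from 24% to 25%: this step lies at the upper edge of that span, within a point of its end. Up to a reaction energy of -42.9 kcal/mol, their median, these steps make up the more downhill half, with saddle points at a median of 24%; the other half at 25%: within a point of each other: in this class the two halves do not part; this step is of the more downhill half. The 154 classes computed alike, cut in three by their median reaction energies: in the most downhill third (-108.0 kcal/mol to -35.0 kcal/mol) the classes' saddle points lie at a median of 26%, in the middle third at 39%, in the third at the uphill end (-10.0 kcal/mol to +38.3 kcal/mol) at 51%; this step's class, at -42.9 kcal/mol, is of the first third; for related steps textbooks know this direction, the more downhill the earlier the saddle point, as the Hammond postulate. A next step of this step's class has one point to allow for around the class's median: eight of ten or more of its steps keep within that. This step's reaction energy is better taken from ωB97M-V/def2-TZVP, which on the same geometries gives -52.7 kcal/mol. At ωB97M-V/def2-TZVP the median reaction energy for this step's class would be about -51 kcal/mol in place of -42.9 kcal/mol.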